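`CC(=O)/[C:9](C)=[S+:7]/[O-:8].c1coc(C[C:3]#[CH:2])n1`

Look at a ring of five atoms: C9, S7, O8, C3 and C2. That ring is where the bonds change, and here it is with its labels, in the oxazol-2-yl member: `CC(=O)/[C:9](C)=[S+:7]/[O-:8].c1coc(C[C:3]#[CH:2])n1>>CC(=O)[C@@:9]1(C)[S:7][O:8][C:3](Cc2ncco2)=[CH:2]1`. What do you see on the left? You see `CC(=O)/[C:9](C)=[S+:7]/[O-:8]`, with a positive formal charge on S7, a negative one on O8, and a methyl group and an acetyl group on C9. Beside it stands an alkyne, with C2 at its open end and C3 carrying a methylene carbon. What has to happen? Two bonds form, C9-C2 and O8-C3. C9-S7 drops to a single bond, and C2-C3 drops from a triple to a double bond. In this member you end with `CC(=O)[C@]1(C)C=C(Cc2ncco2)OS1`.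

All four members share that first reactant and that ring at the transition state. What differs, then? Only the group on the methylene carbon of the alkyne. The oxazol-2-yl member starts from `[CH:2]#[C:3]Cc1ncco1`, the fluoro member from `[CH:2]#[C:3]CF`, the trifluoromethoxy member from `[CH:2]#[C:3]COC(F)(F)F`, and the difluoromethyl member from `[CH:2]#[C:3]CC(F)F`. In each case the group lies outside the ring of five atoms, with the methylene carbon between it and C3.

You can sort the members by the atom bound to that methylene carbon. In the oxazol-2-yl and difluoromethyl members it is a carbon, in the trifluoromethoxy member an oxygen, and in the fluoro member a fluorine. Count fluorine atoms and you get another grouping: three members carry them, and the oxazol-2-yl member carries none.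

That leaves two questions for you. How high is the climb to the saddle point for each group? And which other quantity changes along with it? The setting, unless another is named: electronic energy, ωB97M-V/def2-TZVP//B3LYP-D3(BJ)/def2-SVP, the gas phase, with a barrier measured from the separated molecules. The four saddle points stand in rising order of the barrier in electronic energy above the separated molecules at ωB97M-V/def2-TZVP//B3LYP-D3(BJ)/def2-SVP in the gas phase: the oxazol-2-yl member, 20.9 kcal/mol, and the trifluoromethoxy member, 21.3 kcal/mol, and the fluoro member, 21.6 kcal/mol, and the difluoromethyl member, 21.9 kcal/mol, about the same. Across the series you have a range of 1.1 kcal/mol between the lowest and the highest value of the barrier in electronic energy above the separated molecules at ωB97M-V/def2-TZVP//B3LYP-D3(BJ)/def2-SVP in the gas phase in the series.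

Now take one quantity at a time. What about the other end of the path, the reaction energy? The calculation has a reaction energy of -54.2 kcal/mol in electronic energy between the separate, relaxed molecules of the two sides at ωB97M-V/def2-TZVP//B3LYP-D3(BJ)/def2-SVP in the gas phase for the oxazol-2-yl member. Beside that stands a reaction energy of -51.9 kcal/mol in electronic energy between the separate, relaxed molecules of the two sides at ωB97M-V/def2-TZVP//B3LYP-D3(BJ)/def2-SVP in the gas phase for the fluoro member. Next comes a reaction energy of -52.6 kcal/mol in electronic energy between the separate, relaxed molecules of the two sides at ωB97M-V/def2-TZVP//B3LYP-D3(BJ)/def2-SVP in the gas phase for the trifluoromethoxy member. And beside these you can place a reaction energy of -51.4 kcal/mol in electronic energy between the separate, relaxed molecules of the two sides at ωB97M-V/def2-TZVP//B3LYP-D3(BJ)/def2-SVP in the gas phase for the difluoromethyl member.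

Now go back to the saddle point itself. By bond order is meant the Wiberg bond order in the IAO basis, by charge the IAO charge, at B3LYP-D3(BJ)/def2-SVP. Where on the path does it stand? Here, the transition state is early in all four members. What do the two new bonds look like at that point? Take C9-C2. You find C9-C2 at 2.16 Å at the transition state of the oxazol-2-yl member, beside C9-C2 at 2.15 Å at the transition state of the fluoro member. The remaining two members have C9-C2 at 2.15 Å at the transition state of the trifluoromethoxy member and C9-C2 at 2.13 Å at the transition state of the difluoromethyl member. Then turn to O8-C3. The optimised structures run in rising order of the length of O8-C3 at the transition state: the fluoro member, 2.19 Å, and the oxazol-2-yl member, 2.19 Å, and the trifluoromethoxy member, 2.19 Å, about the same; the difluoromethyl member, 2.25 Å.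

One more quantity, and it belongs to a single atom. O8 carries the negative formal charge as drawn, and it is one end of a new bond. What charge does it bear at the saddle point? The computed structures have a charge of -0.70 e on O8 at the transition state of the oxazol-2-yl member and a charge of -0.69 e on O8 at the transition state of the fluoro member. For the remaining two members you read a charge of -0.70 e on O8 at the transition state of the trifluoromethoxy member and a charge of -0.72 e on O8 at the transition state of the difluoromethyl member.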